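Student: What exactly changes between the two sides of this step, atom by atom?

Tutor: Start with the groups at the reacting atoms in the reaction as drawn: `C1COC(/[N:9]=[CH:6]/[CH:2]=[CH:3]\[O:1][SiH3:5])O1>>C1COC([N:9]([SiH3:5])/[CH:6]=[CH:2]\[CH:3]=[O:1])O1`. As drawn, from left to right, this step is a 1,5-shift of a silyl group from oxygen to nitrogen.

On the left, O1 carries Si5, a silicon with three hydrogens, and the other neighbour of O1 is C3. C3 is double-bonded to C2, C2 is singly bonded to C6, and C6 is double-bonded to N9. The left molecule is a silyl enol ether at one end of that chain and an imine at the other. Beyond its double bond to C6, N9 holds one ring carbon. That carbon lies between the two oxygen atoms of a five-membered ring.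

On the right, N9 has three neighbours, Si5, C6 and the ring carbon, and O1 is the oxygen of an aldehyde at C3. The right molecule is a silyl-substituted enamine whose chain ends in that aldehyde. N9-Si5 is the new bond, and O1-Si5 is lost. C3-O1 rises to a double bond, and C2-C3 drops to a single bond. C6-C2 rises to a double bond, and N9-C6 drops to a single bond.

The energies are electronic, in the gas phase; each reaction energy is taken between the reactant and the product, each at its lowest located minimum; both levels are run on one set of geometries, from B3LYP-D3(BJ)/def2-SVP. The reaction energy of this step is 0.8 kcal/mol at M06-2X/def2-TZVP, 0.1 kcal/mol at ωB97M-V/def2-TZVP, a shift of -0.7 kcal/mol. Among the 66 steps counted for this class, the shift has a median of -1.4 kcal/mol, eight of ten from -2.1 kcal/mol to -0.7 kcal/mol; among those counted, this step lies at the upper end of that span. On a further step of the class, the reaction energy at ωB97M-V/def2-TZVP is estimated as the one at M06-2X/def2-TZVP less 1.4 kcal/mol, give or take 0.7 kcal/mol, as far as that span reaches from the median; the margin tells how well the one level can stand in for the other in this class, not how accurate either is. This step by the rule: 0.8 kcal/mol less 1.4 kcal/mol comes to -0.6 kcal/mol, against 0.1 kcal/mol at ωB97M-V/def2-TZVP, 0.7 kcal/mol away, inside the margin.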